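`CCC(=O)c1ccc([C:3]#[N+:8][S-:4])cc1.Cl[C:6]#[CH:1]>>CCC(=O)c1ccc(-[c:3]2[n:8][s:4][cH:1][c:6]2Cl)cc1`

`COCc1ccc([C:3]#[N+:8][S-:4])cc1.Cl[C:6]#[CH:1]>>COCc1ccc(-[c:3]2[n:8][s:4][cH:1][c:6]2Cl)cc1`

Taken from left to right as drawn, the one reaction is a 1,3-dipolar cycloaddition of a nitrile sulfide to an alkyne and so is the other.

The two reactions differ at one place: the propanoyl member carries a propanoyl group on its benzene ring, and the methoxymethyl member carries a methoxymethyl group at that same ring position. In the propanoyl member the group is bonded to the ring through its carbonyl carbon, in the methoxymethyl member through its methylene carbon. The left-hand side of each reaction holds two molecules: the aryl nitrile sulfide, with the chain C3, N8, S4 and the benzene ring bonded to C3, and the alkyne, with chlorine on C6 and hydrogen on C1. The right-hand side holds one molecule, an isothiazole with a five-membered ring of three carbons, one nitrogen and one sulfur. For both members the right-hand side has two bonds that the left-hand side lacks: C3-C6 forms and S4-C1 forms. These two bonds close the ring. The triple bonds between C3 and N8 and between C6 and C1 are gone, and each of these atom pairs is now joined by a ring bond. The formal charges on N8 and S4 are gone too. The changed group sits para to the ring carbon that bears C3, on the left-hand side and on the right-hand side alike. That places it further off from the atoms whose bonds change, across the benzene ring from C3.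

Only the medium changes; the reaction energies stay electronic and at B3LYP-D3(BJ)/def2-SVP; a reaction energy is, for both members, the difference between the separate, relaxed molecules of the two sides, left-hand side subtracted from right-hand side; the four numbers rest on the structures optimised in the gas phase; two reaction energies within 1.0 kcal/mol of each other are too close to call; otherwise the more negative one is named as the lower.

The propanoyl member's reaction energy in the gas phase amounts to -83.9 kcal/mol, the methoxymethyl member's to -83.4 kcal/mol; the two differ by 0.5 kcal/mol: too close to call.

In a conductor-like polarizable continuum model of acetonitrile the propanoyl member shows a reaction energy of -81.4 kcal/mol, the methoxymethyl member one of -80.3 kcal/mol, so that the propanoyl member lies 1.1 kcal/mol lower.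

Subtracting the propanoyl member's reaction energy from the methoxymethyl member's gives the energy of a formal exchange: the methoxymethyl member's reaction forwards, the propanoyl member's backwards.

On going from the gas phase to the conductor-like model of acetonitrile the reaction energy of the propanoyl member shifts by +2.5 kcal/mol, the one of the methoxymethyl member by +3.1 kcal/mol; that takes the difference from +0.5 kcal/mol to +1.1 kcal/mol: a change of 0.6 kcal/mol.

Within the class (363 counted pairs from 281 reactions), a pair's difference changes by a median of 0.4 kcal/mol, against 3.5 kcal/mol for a reaction energy alone, both as sizes; in eight pairs out of ten the change is 1.0 kcal/mol or less; a lower member is named in the gas phase in 186 pairs; in the conductor-like model of acetonitrile that member stays lower in 168, gives way in 6, and the call is too close in 12; this pair was itself counted.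

On a further pair from this class, take the difference as it stands in the gas phase and use that value in the conductor-like model of acetonitrile: eight pairs out of ten stay within 1.0 kcal/mol; in 168 of the 186 ranked pairs the lower member stays the same; single reaction energies are shifted at least twice as much, 3.5 kcal/mol against 0.4 kcal/mol in the median; agreement between the two settings is counted; the accuracy of the continuum model is a separate matter.

Held against that rule, this pair's difference changes by 0.6 kcal/mol, within the rule's 1.0 kcal/mol; in the gas phase no lower member can be named, while in the conductor-like model of acetonitrile the propanoyl member lies lower.

How often such an estimate holds was counted on some computed cases of the class; for further cases it may hold less often.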